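Question: which bonds change in this step, between which atoms, and what barrier does it carry? In `c1coc([C:7]#[N+:9][N-:8][CH:3]=[CH2:6])n1>>c1coc([C:7]2=[N:9][N:8]=[CH:3][CH2:6]2)n1`, as drawn, C7 bears an oxazole ring, attached through the ring carbon that stands between the ring oxygen and the ring nitrogen, and N8 bears a vinyl group. As drawn, from left to right, this step is a 1,5-electrocyclisation of an N-vinyl nitrile imine.

The reactant holds an open chain of five atoms: C7, N9, N8, C3 and C6, in that sequence. C7 carries no hydrogen and is triply bonded to N9. N9 bears the formal positive charge and N8 the formal negative charge, and the two nitrogens are linked to each other. C3 carries one hydrogen and is doubly bonded to C6, the methylene end of the vinyl group, which carries two hydrogens. The two ends of this chain, C7 and C6, are the atoms that meet. C7-C6 forms, and it is the one bond that the drawn structures add; none is lost outright. N8-C3 rises to a double bond. C3-C6 drops to a single bond. C7-N9, a triple bond in the reactant, is a double bond in the product. The oxazole ring stands on C7 on both sides of the arrow and takes no part in these changes.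

The product has no formal charges and holds a new five-membered ring of three carbons and two nitrogens. C6 stands in it as a ring methylene between C3 and C7, and C7 still bears the oxazole ring.

Electronic energies in the gas phase, barriers from the reactant at its lowest located minimum; both levels on geometries from B3LYP-D3(BJ)/def2-SVP. The barrier of this step: 17.4 kcal/mol at B3LYP-D3(BJ)/def2-SVP; 16.1 kcal/mol at B3LYP-D3(BJ)/def2-TZVP; the move, -1.3 kcal/mol. The class's own record, 99 steps computed alike: a median move of -1.2 kcal/mol, eight of ten from -1.5 kcal/mol to -0.8 kcal/mol: this step lies inside that span. A next step of this class computed alike: its barrier at B3LYP-D3(BJ)/def2-SVP plus the class's median, give or take 0.4 kcal/mol, is what to expect at B3LYP-D3(BJ)/def2-TZVP: it held in eight of ten or more of these steps. For this step too the sum came within the allowance: 16.2 kcal/mol, 0.1 kcal/mol from its barrier at B3LYP-D3(BJ)/def2-TZVP; taken as it is, the barrier at B3LYP-D3(BJ)/def2-SVP misses that at B3LYP-D3(BJ)/def2-TZVP by 1.3 kcal/mol; this step is itself among the 99 steps counted.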